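`Clc1ccccc1C(c1ccccc1Cl)[S@H+:6][SiH2-:8]`

Note to self, start from the drawing. The reacting atoms are S6 and Si8: S6 carries a methine carbon bearing two ortho-chlorophenyl rings, and Si8 is bonded to S6 and to two hydrogens of its own. The reaction as drawn: `Clc1ccccc1C(c1ccccc1Cl)[S@H+:6][SiH2-:8]>>Clc1ccccc1C(c1ccccc1Cl)[S:6][SiH3:8]`. The step drawn here, read from left to right, is a shift of a hydrogen from sulfur to silicon in the Lewis adduct of a silylene with a single thiol molecule, the second half of the insertion into the S-H bond, computed in the gas phase.

Left side: one molecule, neutral overall, with two formal charges, positive on S6 and negative on Si8. S6 has three bonds here, to the methine carbon, to Si8 and to H6. Si8 has three bonds as well, one to S6 and one to each of its two hydrogens. The labelled reactant string marks S6 as a stereocentre, and the product string has no such mark. Right side: again one neutral molecule, this time with no formal charge on any atom. It is a sulfide whose sulfur, S6, has two bonds, one to the methine carbon and one to a silyl group. Si8, the silicon of that silyl group, has four bonds, one to S6 and three to hydrogens, with H6 among the three. New on the product side is Si8-H6. Gone is S6-H6. H6 is the one atom that changes partner, and it passes from S6 to Si8.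

Both levels are run on one set of geometries, from B3LYP-D3(BJ)/def2-SVP; by reaction energy is meant the difference between the reactant and the product, each at its lowest located minimum; all energies are electronic energies in the gas phase. From B3LYP-D3(BJ)/def2-SVP to ωB97M-V/def2-TZVP this step's reaction energy goes from -44.2 kcal/mol to -45.9 kcal/mol; the shift is -1.7 kcal/mol. Within the class, over 141 counted steps, shifts run from -2.5 kcal/mol to -0.9 kcal/mol in eight cases of ten, with a median of -1.7 kcal/mol; among those counted, this step lies inside that span. As to a further step of the class, the class's rule gives that step's reaction energy at ωB97M-V/def2-TZVP as the one at B3LYP-D3(BJ)/def2-SVP less 1.7 kcal/mol, give or take 0.8 kcal/mol, that span's farthest reach from its median; the margin is on the shift between the two levels alone, not on how accurate either level is. On this step -44.2 kcal/mol less 1.7 kcal/mol gives -45.9 kcal/mol, which is the value computed at ωB97M-V/def2-TZVP to the tenth; without the median shift the two values lie 1.7 kcal/mol apart.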